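Take the drawing: `n12c(n(ncc2c(nc1C)C)C[CH:5]=[CH2:9])=O.[O-:7][N+:8]#[C:3]c1ccc(F)cc1>>c1cc(F)ccc1[C:3]1=[N:8][O:7][C@@H:5](Cn2ncc3c(C)nc(C)n3c2=O)[CH2:9]1`.

The forecaster thought of the terminal carbon C9 straight away. It reasoned that C9 carries no substituent and that the dipole carbon C3 has the larger orbital coefficient, so C9-C3 should be the shorter of the two contacts at the transition state. The forecaster was shown the drawings, the changing bonds, the method and the questions, and no number. The forecaster expected the C5-O7 contact to stay long because the heterocycle on the methylene arm would hinder C5 and the oxygen lone pairs would reach further.

For the barrier, the forecaster judged the alkene to be essentially unactivated. The forecaster reasoned that the methylene group would insulate it from the fused heterocycle. It assumed that the fluorophenyl group would change the reactivity of the dipole only slightly. The forecaster reasoned that bending the dipole at C3 and N8 should be the main cost. It argued that the aryl ring and the flat heterocycle should hold the two partners in contact before reaction, and that part of this contact would be lost at the saddle point. That loss should add to the barrier.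

Now for what the drawing itself says. In the substrate, the allyl arm hangs from a ring nitrogen of a fused heterocycle with two methyl groups and a carbonyl. C9-C5 is drawn as a double bond there, and C3-N8 is drawn as a triple bond in the fluorophenyl nitrile oxide. In the product, C3, N8, O7, C5 and C9 make up a ring, with C9-C5 drawn as a single bond and C3-N8 as a double bond.

In kind, the step is a cycloaddition of a nitrile oxide to a terminal alkene. The origin of geometries and energies is the neural network potential OrbMol v2. The potential imitates ωB97M-V with def2-TZVPD. Geometries and energies both carry a correction from a small network trained on like steps at the potential's target DFT level. Gas-phase electronic energy is meant, measured from the partners' complex.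

Overall the step has a reaction energy of -46.3 kcal/mol, between the path's two minima. The step faces a 17.8 kcal/mol barrier. The blind forecast of 15.0 kcal/mol for the barrier lay 2.8 kcal/mol too low. The barrier is counted from one arrangement and conformer of the partners, and a lower one is not ruled out.

Next, the picture at the transition state. Wiberg bond orders and charges come from GFN2-xTB. The two new bonds show a C9-C3 bond order of 0.27 in the transition state and a C5-O7 bond order of 0.18. The bonds inside the two partners show a C9-C5 bond order of 1.70, a C3-N8 bond order of 2.04 and an N8-O7 bond order of 1.40. The substrate has given up electron density at the transition state, and the fluorophenyl nitrile oxide has taken up electron density at the transition state.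

Lengths come last, and the product gives the yardstick, with C9-C3 at 1.51 Å at the path's end and a C5-O7 distance of 1.44 Å in the path's last minimum. The optimised transition state has a C9-C3 length of 2.15 Å. The guess of 2.22 Å for C9-C3 ended up 0.07 Å too long. Across the forming ring, the same structure has C5-O7 measuring 2.32 Å in the transition state. The guess of 2.42 Å for C5-O7 was 0.10 Å too long.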